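`c1ccc([C:2]#[N+:7][S-:9])cc1.C/[CH:8]=[CH:5]/CC#N`

How high is the barrier of this step, and how far does that number differ from one level of theory to the next?

Let us take it slowly, beginning with the bonds. The two bonds to be made are C2-C8 and S9-C5, and you can find those atoms in the reaction as drawn: `c1ccc([C:2]#[N+:7][S-:9])cc1.C/[CH:8]=[CH:5]/CC#N>>C[C@@H:8]1[C:2](c2ccccc2)=[N:7][S:9][C@H:5]1CC#N`. No bond has to break outright. C8-C5 drops to a single bond, and C2-N7 drops to a double bond. The product carries a five-membered ring, running through C2, N7, S9, C5 and C8, with the phenyl group on C2, the methyl group on C8 and the cyanomethyl group on C5.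

As drawn, from left to right, this step is a 1,3-dipolar cycloaddition of a nitrile sulfide to an alkene.

The saddle point and the minima on both sides were optimised at B3LYP-D3(BJ)/def2-SVP, and every other level here is a single point on those structures. That leaves two open questions for each level. How high does the saddle point stand, and what does the whole step release or cost?

Unless the sentence names something else, read every energy as electronic energy at B3LYP-D3(BJ)/def2-SVP in the gas phase and every barrier as measured from the separated molecules.

Start with the level of the optimisation. The calculation gives a 4.1 kcal/mol barrier at B3LYP-D3(BJ)/def2-SVP in the gas phase, in electronic energy, above the separated molecules. For the whole step, the companion number is a reaction energy of -44.2 kcal/mol at B3LYP-D3(BJ)/def2-SVP in the gas phase, in electronic energy, between the separate, relaxed molecules of the two sides.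

Now take the first single point, which removes the dispersion term from the name of the level and changes the basis set. Here the step has a 16.4 kcal/mol barrier at B3LYP/6-31G(d)//B3LYP-D3(BJ)/def2-SVP in the gas phase, in electronic energy, above the separated molecules. Its overall balance comes to a reaction energy of -34.0 kcal/mol at B3LYP/6-31G(d)//B3LYP-D3(BJ)/def2-SVP in the gas phase, in electronic energy, between the separate, relaxed molecules of the two sides. In electronic energy in the gas phase, the change from B3LYP-D3(BJ)/def2-SVP to B3LYP/6-31G(d)//B3LYP-D3(BJ)/def2-SVP raises the barrier, counted from the separated molecules, by 12.3 kcal/mol.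

What do we find with a different functional? Three basis sets remain, so we can take them one after another. The first of them brings an 8.2 kcal/mol barrier at M06-2X/6-31G(d)//B3LYP-D3(BJ)/def2-SVP in the gas phase, in electronic energy, above the separated molecules. Beside it stands a reaction energy of -49.4 kcal/mol at M06-2X/6-31G(d)//B3LYP-D3(BJ)/def2-SVP in the gas phase, in electronic energy, between the separate, relaxed molecules of the two sides. In electronic energy in the gas phase, the change from B3LYP-D3(BJ)/def2-SVP to M06-2X/6-31G(d)//B3LYP-D3(BJ)/def2-SVP raises the barrier, counted from the separated molecules, by 4.1 kcal/mol.

And with the next basis set? This single point yields an 8.4 kcal/mol barrier at M06-2X/6-311+G(d,p)//B3LYP-D3(BJ)/def2-SVP in the gas phase, in electronic energy, above the separated molecules. The step as a whole shows a reaction energy of -47.8 kcal/mol at M06-2X/6-311+G(d,p)//B3LYP-D3(BJ)/def2-SVP in the gas phase, in electronic energy, between the separate, relaxed molecules of the two sides. In electronic energy in the gas phase, the change from B3LYP-D3(BJ)/def2-SVP to M06-2X/6-311+G(d,p)//B3LYP-D3(BJ)/def2-SVP raises the barrier, counted from the separated molecules, by 4.3 kcal/mol.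

One level is left to read. It has a 10.6 kcal/mol barrier at M06-2X/def2-TZVP//B3LYP-D3(BJ)/def2-SVP in the gas phase, in electronic energy, above the separated molecules. For the two sides of the reaction we have a reaction energy of -45.7 kcal/mol at M06-2X/def2-TZVP//B3LYP-D3(BJ)/def2-SVP in the gas phase, in electronic energy, between the separate, relaxed molecules of the two sides. In electronic energy in the gas phase, the change from B3LYP-D3(BJ)/def2-SVP to M06-2X/def2-TZVP//B3LYP-D3(BJ)/def2-SVP raises the barrier, counted from the separated molecules, by 6.5 kcal/mol.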